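In `CC(=O)/[CH:9]=[N+:2](/C)[O-:7]`, C9 carries an acetyl group and is double-bonded to N2, which carries a methyl group and O7; N2 bears the formal positive charge and O7 the formal negative charge. In `CC/[CH:4]=[CH:6]/C=O`, the double bond joins C4, which carries an ethyl group, to C6, which carries a formyl group. The two molecules combine as `CC(=O)/[CH:9]=[N+:2](/C)[O-:7].CC/[CH:4]=[CH:6]/C=O>>CC[C@H:4]1[O:7][N:2](C)[C@@H:9](C(C)=O)[C@@H:6]1C=O`. The step drawn here, read from left to right, is a 1,3-dipolar cycloaddition of a nitrone to an alkene. Two bonds form, C9-C6 and O7-C4, and they close a ring of five atoms: C4, O7, N2, C9 and C6. C9-N2 drops to a single bond, and C6-C4 drops to a single bond. The saddle point treated here is the endo one, with formyl as the reference group. How high is this saddle point, and what does that height depend on when the kind of energy and the starting point of the count are varied?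

Unless something else is named, barriers are counted from the separated molecules and given in electronic energy, in the gas phase, at ωB97M-V/def2-TZVP//B3LYP-D3(BJ)/def2-SVP. The endo saddle point presents a barrier of 10.4 kcal/mol at ωB97M-V/def2-TZVP//B3LYP-D3(BJ)/def2-SVP in the gas phase, in electronic energy, above the separated molecules. Next comes a barrier of 11.6 kcal/mol at ωB97M-V/def2-TZVP//B3LYP-D3(BJ)/def2-SVP in the gas phase, in electronic energy with zero-point energy, above the separated molecules. Enthalpy leads to a barrier of 11.0 kcal/mol at ωB97M-V/def2-TZVP//B3LYP-D3(BJ)/def2-SVP in the gas phase, in enthalpy, above the separated molecules. Free energy then shows a barrier of 24.9 kcal/mol at ωB97M-V/def2-TZVP//B3LYP-D3(BJ)/def2-SVP in the gas phase, in free energy (harmonic, 1 atm), above the separated molecules. The treatment of low modes after Grimme places the entropy of each vibration between that of a harmonic oscillator and that of a free rotor, the softer the vibration, the closer to the rotor, while zero-point energy and enthalpy stay harmonic. This treatment gives a barrier of 25.6 kcal/mol at ωB97M-V/def2-TZVP//B3LYP-D3(BJ)/def2-SVP in the gas phase, in free energy (low modes after Grimme, 1 atm), above the separated molecules. A change of standard state gives a barrier of 23.7 kcal/mol at ωB97M-V/def2-TZVP//B3LYP-D3(BJ)/def2-SVP in the gas phase, in free energy (low modes after Grimme, 1 M), above the separated molecules. The harmonic counterpart at that standard state is a barrier of 23.0 kcal/mol at ωB97M-V/def2-TZVP//B3LYP-D3(BJ)/def2-SVP in the gas phase, in free energy (harmonic, 1 M), above the separated molecules.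

What happens when the count starts from the complex that the two molecules form? That zero yields a barrier of 14.5 kcal/mol at ωB97M-V/def2-TZVP//B3LYP-D3(BJ)/def2-SVP in the gas phase, in electronic energy, above the complex of the two partners. The same zero yields a barrier of 16.6 kcal/mol at ωB97M-V/def2-TZVP//B3LYP-D3(BJ)/def2-SVP in the gas phase, in free energy (low modes after Grimme, 1 atm), above the complex of the two partners. Counted from the complex of the two partners the barrier in electronic energy at B3LYP-D3(BJ)/def2-SVP in the gas phase is 6.6 kcal/mol higher than counted from the separated molecules. The depth of the complex is no sharp number here: in a double-zeta basis close partners borrow each other's basis functions, and that lowers both the complex and the transition state by a few kcal/mol against the separated molecules.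

The path ends with a reaction energy of -12.2 kcal/mol at B3LYP-D3(BJ)/def2-SVP in the gas phase, in electronic energy, between the minima at the two ends of the path. The step has a reaction energy of -21.7 kcal/mol at ωB97M-V/def2-TZVP//B3LYP-D3(BJ)/def2-SVP in the gas phase, in electronic energy, between the minima at the two ends of the path.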